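Which groups sit on the reacting atoms? In `c1c[c:4]([N+:5]#[C-:9])co1>>c1c[c:4]([C:9]#[N:5])co1`, C4 is a ring carbon of a furan and bears the isocyano group, attached through N5, with C9 at the outer end of that group. As drawn, from left to right, this step is a rearrangement of an isocyanide to a nitrile.

What surrounds C4 in the ring? The ring has five atoms, four carbons and one oxygen. C4 has two ring carbons as neighbours and bears no hydrogen of its own. One of these neighbours is bound to the ring oxygen; the other is bound to another ring carbon, which is itself bound to the oxygen. Each of these three ring carbons bears one hydrogen, and the isocyano group is the sole substituent on the ring.

What do N5 and C9 carry as drawn? A triple bond joins the two atoms of the group. N5 has a formal positive charge and two neighbours, C4 and C9. C9 has a formal negative charge and N5 as its single neighbour, with no hydrogen on it. The two charges cancel, and the molecule is neutral as a whole.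

Which bonds change? C4-N5 breaks and C4-C9 forms, and both involve the same ring carbon. The triple bond of the group is drawn on both sides of the arrow, and the ring is drawn alike on both sides.

What is new in the product? C4 now bears the cyano group, attached through C9, and N5 stands at the outer end with no neighbour beyond C9; the formal charges are gone.

Geometries from B3LYP-D3(BJ)/def2-SVP; on them electronic energies in the gas phase, barriers from the reactant at its lowest located minimum. Between B3LYP/def2-SVP and B3LYP-D3(BJ)/def2-SVP this step's barrier moves by +0.1 kcal/mol: from 41.5 kcal/mol to 41.6 kcal/mol. For that change the class's median is +0.2 kcal/mol over 192 steps computed alike; eight of ten lie between -0.1 kcal/mol and +0.4 kcal/mol; this step lies inside that span. The class's median move, +0.2 kcal/mol, is small: what counts on a next step of this class computed alike is the allowance: the barrier at B3LYP/def2-SVP with the median added came within 0.3 kcal/mol of the barrier at B3LYP-D3(BJ)/def2-SVP in eight of ten or more of these steps. Tried on this step: 41.7 kcal/mol expected, 41.6 kcal/mol found at B3LYP-D3(BJ)/def2-SVP: off by 0.1 kcal/mol, inside the allowance.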